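`COC/[CH:3]=[CH:1]\[CH2:4][O:7][C:9]#[N:6]>>COC[C@H:3]([CH:1]=[CH2:4])[N:6]=[C:9]=[O:7]`

`CC(C)O/[CH:3]=[CH:1]\[CH2:4][O:7][C:9]#[N:6]>>CC(C)O[C@@H:3]([CH:1]=[CH2:4])[N:6]=[C:9]=[O:7]`

The pair shown is made of two reactions of a single class: from left to right as drawn, a [3,3]-sigmatropic rearrangement of an allylic cyanate or thiocyanate to an isocyanate or isothiocyanate each time.

The single change between the two reactions is the group on C3: a methoxymethyl group in the methoxymethyl member, an isopropoxy group in the isopropoxy member. In the methoxymethyl member C3 carries the methylene carbon of that group, and this carbon carries the group's oxygen; in the isopropoxy member C3 carries the group's oxygen directly. The left-hand side of each reaction is one open-chain allylic cyanate: C3 is double-bonded to C1, C1 is bonded to C4, C4 carries O7, and O7 is bonded to C9, which is triple-bonded to N6. The right-hand side is one allylic isocyanate: the chain N6, C9, O7 hangs on C3 through N6, and C1 and C4 make up a terminal vinyl group. In both reactions N6-C3 is the new bond and O7-C4 is lost. C1-C3 drops to a single bond, C4-C1 rises to a double bond, C9-O7 rises to a double bond, and N6-C9 drops from a triple to a double bond. On both sides the varied group stands on an atom whose bonds change: C3, which holds the double bond to C1 on the left-hand side and the bond to N6 on the right-hand side.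

Right-hand side less left-hand side, taken between the reactant and the product, each at its lowest located minimum: that is either member's reaction energy; neither the kind of energy nor the medium changes: each number is an electronic reaction energy in the gas phase; a difference of 1.0 kcal/mol or less is too close to call; above that, the lower reaction energy is the more negative or less positive one; structures are not part of the comparison: reactants and products are those optimised at B3LYP-D3(BJ)/def2-SVP for both levels.

At M06-2X/def2-TZVP the methoxymethyl member shows a reaction energy of -27.6 kcal/mol, the isopropoxy member one of -21.4 kcal/mol; the two differ by 6.2 kcal/mol, with the methoxymethyl member the lower.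

The reaction energies at ωB97M-V/def2-TZVP are -29.0 kcal/mol (the methoxymethyl member) and -23.0 kcal/mol (the isopropoxy member); the methoxymethyl member's reaction energy is the lower of the two, by 6.0 kcal/mol.

The difference, the isopropoxy member's reaction energy less the methoxymethyl member's, is what a formal exchange would cost or give: the isopropoxy member's reaction forwards together with the methoxymethyl member's backwards.

The shifts from M06-2X/def2-TZVP to ωB97M-V/def2-TZVP are -1.4 kcal/mol (the methoxymethyl member) and -1.6 kcal/mol (the isopropoxy member); the difference was +6.2 kcal/mol and becomes +6.0 kcal/mol: a change of 0.2 kcal/mol.

From 148 reactions of this class 206 pairs were formed and counted: 0.4 kcal/mol is the median size of a difference's change, 1.7 kcal/mol that of a reaction energy's shift; in eight pairs out of ten the change is 0.7 kcal/mol or less; 148 pairs can be ranked at M06-2X/def2-TZVP, and at ωB97M-V/def2-TZVP the ranking is unchanged in 142, reversed in none and lost, as too close, in 6; this pair was itself counted.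

For one more pair from the class, take the difference as it stands at M06-2X/def2-TZVP and use that value at ωB97M-V/def2-TZVP: eight pairs out of ten stay within 0.7 kcal/mol; of the 148 ranked pairs the ranking survives in 142; the 0.4 kcal/mol of a difference compares with 1.7 kcal/mol for a reaction energy on its own: at least double; agreement between the two settings is counted; the accuracy of either level is a separate matter.

The rule, applied to this pair, misses by 0.2 kcal/mol, within the 0.7 kcal/mol allowed; the ranking is the same both times: the methoxymethyl member lies lower at M06-2X/def2-TZVP and at ωB97M-V/def2-TZVP.

How often such an estimate holds was counted on some computed cases of the class; for further cases it may hold less often.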